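Which bonds change in the step `C/[CH:9]=[CH:8]/[CH:1]=[CH:5]\[C:7](Cl)=[C:3]=O>>C[C@H:9]1[CH:8]=[CH:1][CH:5]=[C:7](Cl)[C:3]1=O`, and how does this step stand within its class?

C9, at the end of the diene, carries a methyl group and a hydrogen; C3, at the end of the ketene, carries the oxygen, and its neighbour C7 carries the chlorine. As drawn, from left to right, this step is a six-electron ring closure of a dienylketene to a cyclohexa-2,4-dienone.

The reactant is an open chain with double bonds at C8-C9 and C5-C1 and a ketene unit at C3-C7. The product is a six-membered ring ketone. One new bond, C3-C9, forms between the ketene carbon and the methyl-bearing end of the diene, and it closes the ring. In the same step, C8-C9 drops to a single bond, C1-C8 rises to a double bond, C5-C1 drops to a single bond, C7-C5 rises to a double bond and C3-C7 drops to a single bond. In the product, C9 is bonded to the methyl group, a hydrogen, C8 and C3, and it is drawn as a stereocentre.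

Both levels are run on one set of geometries, from B3LYP-D3(BJ)/def2-SVP; by reaction energy is meant the difference between the reactant and the product, each at its lowest located minimum; the comparison is of electronic energies in the gas phase. At M06-2X/def2-TZVP this step's reaction energy is -30.3 kcal/mol; at ωB97M-V/def2-TZVP it is -32.1 kcal/mol; that is a shift of -1.8 kcal/mol. For this class (127 counted steps), the shift has its median at -2.3 kcal/mol; -3.1 kcal/mol to -1.8 kcal/mol holds eight of ten; this step, one of those counted, lies at the upper end of that span. Given a further step of the class, take 2.3 kcal/mol off the value at M06-2X/def2-TZVP, and the result estimates its reaction energy at ωB97M-V/def2-TZVP; the margin is 0.8 kcal/mol, as far as that span reaches from the median; what the margin covers is the shift's spread among the counted steps, not the error of either level. For this step the rule yields -30.3 kcal/mol less 2.3 kcal/mol, that is -32.6 kcal/mol, where ωB97M-V/def2-TZVP gives -32.1 kcal/mol; the difference, 0.5 kcal/mol, is inside the margin.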